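The bonds to make and to change can be read straight off the drawing: `O=[C:7]=[CH:4]Br.C1COC([CH:6]=[O:8])O1>>O=[C:7]1[C@H:4](Br)[C@H:6](C2OCCO2)[O:8]1`. C4-C6 forms, and C7-O8 forms. C4-C7 drops to a single bond, and C6-O8 drops to a single bond. The two molecules end up joined in a four-membered ring, and the five-membered ring of the partner stays as drawn. The step drawn here, read from left to right, is a [2+2] cycloaddition of a ketene with a carbonyl compound to a beta-lactone.

How high is the climb to the saddle point of this step? And how many different numbers can that one saddle point carry, depending on what is counted and on the method used for the energy? Anyone planning a reaction from a computed barrier has to know which of these numbers is on the page.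

Unless something else is named, an energy here is an electronic energy at ωB97M-V/def2-TZVP on geometries from B3LYP-D3(BJ)/def2-SVP in the gas phase, and a barrier is counted from the separated molecules. Here the calculation gives a 16.6 kcal/mol barrier in electronic energy above the separated molecules at ωB97M-V/def2-TZVP//B3LYP-D3(BJ)/def2-SVP in the gas phase.

Now take the corrections one at a time, starting from that bare figure. The next number along is a 17.8 kcal/mol barrier in electronic energy with zero-point energy above the separated molecules at ωB97M-V/def2-TZVP//B3LYP-D3(BJ)/def2-SVP in the gas phase. Then comes a 17.2 kcal/mol barrier in enthalpy above the separated molecules at ωB97M-V/def2-TZVP//B3LYP-D3(BJ)/def2-SVP in the gas phase. Read on the geometries' own method, going from electronic energy to enthalpy at B3LYP-D3(BJ)/def2-SVP in the gas phase moves the barrier, counted from the separated molecules, by 0.6 kcal/mol, which counts as about the same. The next correction brings a 31.1 kcal/mol barrier in free energy (harmonic, 1 atm) above the separated molecules at ωB97M-V/def2-TZVP//B3LYP-D3(BJ)/def2-SVP in the gas phase. On the geometries' own method again, going from electronic energy to free energy (harmonic, 1 atm) at B3LYP-D3(BJ)/def2-SVP in the gas phase raises the barrier, counted from the separated molecules, by 14.5 kcal/mol.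

The treatment of low modes after Grimme gives each vibration an entropy between that of a harmonic oscillator and that of a free rotor, closer to the rotor the softer the vibration, while zero-point energy and enthalpy stay harmonic. With that treatment the saddle point shows a 31.5 kcal/mol barrier in free energy (low modes after Grimme, 1 atm) above the separated molecules at ωB97M-V/def2-TZVP//B3LYP-D3(BJ)/def2-SVP in the gas phase.

The last switch is the standard state. Changing it gives a 29.2 kcal/mol barrier in free energy (harmonic, 1 M) above the separated molecules at ωB97M-V/def2-TZVP//B3LYP-D3(BJ)/def2-SVP in the gas phase. With the low modes handled after Grimme, the same saddle point shows a 29.6 kcal/mol barrier in free energy (low modes after Grimme, 1 M) above the separated molecules at ωB97M-V/def2-TZVP//B3LYP-D3(BJ)/def2-SVP in the gas phase.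

Next, keep the structures as they are and change only the method behind the energy. On the geometries optimised at B3LYP-D3(BJ)/def2-SVP, the saddle point's and those of the minima on both sides, the barrier in electronic energy above the separated molecules in the gas phase comes to 11.6 kcal/mol at B3LYP-D3(BJ)/def2-SVP, 14.4 kcal/mol at M06-2X/6-31G(d), 19.3 kcal/mol at ωB97X-D/def2-TZVP and 16.6 kcal/mol at ωB97M-V/def2-TZVP. Taken one method at a time, going from B3LYP-D3(BJ)/def2-SVP to M06-2X/6-31G(d)//B3LYP-D3(BJ)/def2-SVP, in electronic energy in the gas phase, raises the barrier, counted from the separated molecules, by 2.8 kcal/mol. Likewise, going from B3LYP-D3(BJ)/def2-SVP to ωB97X-D/def2-TZVP//B3LYP-D3(BJ)/def2-SVP, in electronic energy in the gas phase, raises the barrier, counted from the separated molecules, by 7.7 kcal/mol.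

Past the saddle point lies the ring of `O=C1O[C@@H](C2OCCO2)[C@H]1Br`. For the step from one end to the other, the calculation has a -31.3 kcal/mol reaction energy in electronic energy between the minima at the two ends of the path at B3LYP-D3(BJ)/def2-SVP in the gas phase, alongside a -33.2 kcal/mol reaction energy in electronic energy between the minima at the two ends of the path at ωB97M-V/def2-TZVP//B3LYP-D3(BJ)/def2-SVP in the gas phase.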